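In `COc1ccc([C:10]2=[CH:8][C@@H:11]3[CH:3]=[CH:5][C@H:7]2[C:2](=O)[O:4]3)cc1>>O=[C:2]=[O:4].COc1ccc(-[c:10]2[cH:7][cH:5][cH:3][cH:11][cH:8]2)cc1`, two bonds have to break, C7-C2 and C11-O4, and no new link between atoms has to be made. As drawn, from left to right, this step is a retro-Diels-Alder loss of carbon dioxide from the bicyclic adduct of a 2-pyrone and an alkyne. The reactant holds a six-membered carbon ring made of C7, C5, C3, C11, C8 and C10, with two drawn double bonds, C10-C8 and C5-C3. C7 and C11 stand opposite each other in this ring and are spanned by a two-atom bridge of C2 and O4, and C2 also carries the carbonyl oxygen. Cutting both bridge bonds releases C2 with its two oxygens as carbon dioxide, `O=[C:2]=[O:4]`, and O4-C2 rises to a double bond. The six ring carbons stay behind as the new benzene ring of `COc1ccc(-[c:10]2[cH:7][cH:5][cH:3][cH:11][cH:8]2)cc1`, still joined at C10 to the methoxyphenyl group.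

How high is the saddle point on the way from the bicyclic reactant to these two products? How does that number move when the same structures are taken to other levels of theory, and when a continuum medium is added? Where do the products end relative to the reactant? One saddle point can carry several numbers, each correct for its own setting. What follows is electronic energy at ωB97M-V/def2-TZVP on geometries from B3LYP-D3(BJ)/def2-SVP in the gas phase wherever nothing else is named, with each barrier counted from the reactant at its lowest located minimum. The calculation places the saddle point at a 17.9 kcal/mol barrier in electronic energy above the reactant at its lowest located minimum at ωB97M-V/def2-TZVP//B3LYP-D3(BJ)/def2-SVP in the gas phase.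

Other functionals and basis sets can be applied to the identical geometries. Keeping the structures of the saddle point and of the minima on both sides as B3LYP-D3(BJ)/def2-SVP gave them, the barrier in electronic energy above the reactant at its lowest located minimum in the gas phase is 12.9 kcal/mol at B3LYP-D3(BJ)/def2-SVP, 12.1 kcal/mol at B3LYP-D3(BJ)/6-31G(d), 19.2 kcal/mol at M06-2X/6-31G(d), 15.5 kcal/mol at PBE0-D3(BJ)/def2-TZVP and 17.9 kcal/mol at ωB97M-V/def2-TZVP. Each of these can also be set against the level that produced the geometries. With the functional unchanged, going from B3LYP-D3(BJ)/def2-SVP to B3LYP-D3(BJ)/6-31G(d)//B3LYP-D3(BJ)/def2-SVP, in electronic energy in the gas phase, moves the barrier, counted from the reactant at its lowest located minimum, by 0.8 kcal/mol, which counts as about the same. Two further comparisons change the functional as well. Going from B3LYP-D3(BJ)/def2-SVP to M06-2X/6-31G(d)//B3LYP-D3(BJ)/def2-SVP, in electronic energy in the gas phase, raises the barrier, counted from the reactant at its lowest located minimum, by 6.3 kcal/mol. Likewise, going from B3LYP-D3(BJ)/def2-SVP to PBE0-D3(BJ)/def2-TZVP//B3LYP-D3(BJ)/def2-SVP, in electronic energy in the gas phase, raises the barrier, counted from the reactant at its lowest located minimum, by 2.6 kcal/mol.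

Last comes the medium, with two solvents each treated by two continuum models. For the first solvent, going from the gas phase to a conductor-like polarizable continuum model of acetonitrile at B3LYP-D3(BJ)/def2-SVP, in electronic energy, lowers the barrier, counted from the reactant at its lowest located minimum, by 1.3 kcal/mol, and going from the gas phase to the SMD (solvation model based on density) continuum model of acetonitrile at B3LYP-D3(BJ)/def2-SVP, in electronic energy, moves the barrier, counted from the reactant at its lowest located minimum, by 0.9 kcal/mol, which counts as about the same. For the second solvent, going from the gas phase to a conductor-like polarizable continuum model of toluene at B3LYP-D3(BJ)/def2-SVP, in electronic energy, moves the barrier, counted from the reactant at its lowest located minimum, by 0.6 kcal/mol, which counts as about the same, and going from the gas phase to the SMD (solvation model based on density) continuum model of toluene at B3LYP-D3(BJ)/def2-SVP, in electronic energy, moves the barrier, counted from the reactant at its lowest located minimum, by 0.4 kcal/mol, which counts as about the same.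

What remains is where the step leads. The step shows a reaction energy in electronic energy between the minima at the two ends of the path at B3LYP-D3(BJ)/def2-SVP in the gas phase that comes to -52.3 kcal/mol. The step has a reaction energy in electronic energy between the minima at the two ends of the path at ωB97M-V/def2-TZVP//B3LYP-D3(BJ)/def2-SVP in the gas phase that comes to -47.0 kcal/mol.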